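Bonds to make and break in `C[C:8]1(C)CC(=O)[C:6](N)=[C:2]1[OH:3]>>[H]/[O+:3]=[C-:2]\[C:6]1(N)C(=O)C[C:8]1(C)C`: C8-C6 to make, C8-C2 to break. The bonds that change in this step: a carbon-carbon bond forms, a carbon-carbon bond breaks, a carbon-oxygen single bond becomes a double bond and a carbon-carbon double bond becomes a single bond; the members of its class, steps that start from one molecule, drawn from a public data set and recomputed here, share this pattern. The sorting looks at the changing bonds and at which of them share an atom, at nothing beyond in the molecule; the members hold up to 10 non-hydrogen atoms.

The reactant is one neutral molecule with a five-membered carbon ring. Going round it: C8, a methylene group, a ketone carbon, C6, C2, and back to C8. C8 is a quaternary carbon with two methyl groups on it. C6 carries an amino group and is bonded to the ketone carbon. C2 carries the hydroxyl oxygen O3. C6 and C2 are joined by the ring's double bond. In the reactant C8 and C6 are both bonded to C2 and have no bond between them.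

C8 is the atom that changes partners: it leaves C2 and ends up on C6. The new C8-C6 bond closes a four-membered ring of C6, the ketone carbon, the methylene group and C8, and C2 is now a substituent on that ring. C6 bears four single bonds: to the amino nitrogen, the ketone carbon, C8 and C2. C2-C6 drops to a single bond and C2-O3 rises to a double bond. C2 has two neighbours, C6 and O3, and carries a formal negative charge. O3, bearing its hydrogen, carries a formal positive charge.

Electronic energies in the gas phase, barriers from the minimum at the reactant end of the path; both levels on geometries from B3LYP-D3(BJ)/def2-SVP. From B3LYP-D3(BJ)/def2-SVP to ωB97M-V/def2-TZVP this step's barrier goes from 90.2 kcal/mol to 88.4 kcal/mol: by -1.8 kcal/mol. The 73 steps of its class computed alike show -2.7 kcal/mol in the median for that change, eight of ten between -4.4 kcal/mol and -0.3 kcal/mol: this step lies inside that span. The barrier at ωB97M-V/def2-TZVP of a next step computed alike is estimated by its barrier at B3LYP-D3(BJ)/def2-SVP with the class's median added, give or take 2.4 kcal/mol: eight of ten or more of the counted steps lay inside. Left as it stands, this step's 90.2 kcal/mol at B3LYP-D3(BJ)/def2-SVP lies 1.8 kcal/mol from its barrier at ωB97M-V/def2-TZVP; the class's median added gives a sum of 87.5 kcal/mol, 0.9 kcal/mol away: within the allowance. This step belongs to the 73 steps counted.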